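Two small molecules meet in this case, and the groups next to their reacting atoms can be read directly from the structures. The alkyne `[CH:4]#[C:5]c1ccc(OC)cc1` has a terminal carbon, C4, that carries one hydrogen, and an inner carbon, C5, that carries a benzene ring with a methoxy group para to the alkyne. In `C[S:3][OH:8]`, the sulfur S3 carries a methyl group and is bonded to O8, and O8 carries H8. With labels on the reacting atoms, the reaction as drawn is `COc1ccc([C:5]#[CH:4])cc1.C[S:3][OH:8]>>COc1ccc([C:5](=[CH2:4])[S@@:3](C)=[O:8])cc1`.

The drawing fixes the bond changes. The C4-H8 bond forms, the C5-S3 bond forms, and the O8-H8 bond breaks, which makes two bonds formed and one broken. C4-C5 is a triple bond in the alkyne and a double bond in the product, and S3-O8 goes from a single bond to a double bond. In the product, S3 carries the methyl group, O8 and C5, while C5 still carries the ring. As drawn, from left to right, this step is a syn addition of a sulfenic acid to an alkyne over five centres, giving the vinyl sulfoxide.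

The saddle point and the minima on both sides were optimised at B3LYP-D3(BJ)/def2-SVP, and every other level discussed here is a single point on those geometries. Two questions are open. How high is the barrier at each level, and what reaction energy does each level give? The levels are taken in the order their names suggest: first a change of basis set alone, then a change of both functional and basis set.

Unless something else is named, an energy here is an electronic energy at B3LYP-D3(BJ)/def2-SVP in the gas phase, and a barrier is counted from the separated molecules. For the climb to the saddle point, the calculation gives a barrier of 6.3 kcal/mol in electronic energy above the separated molecules at B3LYP-D3(BJ)/def2-SVP in the gas phase. The step as a whole comes out with a -26.8 kcal/mol reaction energy in electronic energy between the separate, relaxed molecules of the two sides at B3LYP-D3(BJ)/def2-SVP in the gas phase.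

The next level, B3LYP-D3(BJ)/6-31G(d), keeps the functional of the optimisation and takes another basis set. This single point yields a barrier of 6.2 kcal/mol in electronic energy above the separated molecules at B3LYP-D3(BJ)/6-31G(d)//B3LYP-D3(BJ)/def2-SVP in the gas phase. For the whole step it yields a -31.6 kcal/mol reaction energy in electronic energy between the separate, relaxed molecules of the two sides at B3LYP-D3(BJ)/6-31G(d)//B3LYP-D3(BJ)/def2-SVP in the gas phase. From B3LYP-D3(BJ)/def2-SVP to B3LYP-D3(BJ)/6-31G(d)//B3LYP-D3(BJ)/def2-SVP the barrier, counted from the separated molecules, moves by 0.1 kcal/mol, which counts as about the same; both barriers are in electronic energy in the gas phase.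

The remaining level, PBE0-D3(BJ)/def2-TZVP, has another functional and another basis set. Its single point gives a barrier of 4.8 kcal/mol in electronic energy above the separated molecules at PBE0-D3(BJ)/def2-TZVP//B3LYP-D3(BJ)/def2-SVP in the gas phase. For the whole step it gives a -37.7 kcal/mol reaction energy in electronic energy between the separate, relaxed molecules of the two sides at PBE0-D3(BJ)/def2-TZVP//B3LYP-D3(BJ)/def2-SVP in the gas phase. From B3LYP-D3(BJ)/def2-SVP to PBE0-D3(BJ)/def2-TZVP//B3LYP-D3(BJ)/def2-SVP the barrier, counted from the separated molecules, falls by 1.5 kcal/mol; both barriers are in electronic energy in the gas phase. Outside that comparison, ωB97M-V/def2-TZVP, which benchmarks usually find more accurate, gives this step a barrier of 12.7 kcal/mol and a reaction energy of -31.3 kcal/mol on the same geometries.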